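`CC(C)(C)[N+:1]([B-:9](F)(F)[CH2:2][CH:6]=[CH2:7])=[CH2:5]>>CC(C)(C)[N:1]([B:9](F)F)[CH2:5][CH2:7][CH:6]=[CH2:2]`

`COC(=O)C[N+:1]([B-:9](F)(F)[CH2:2][CH:6]=[CH2:7])=[CH2:5]>>COC(=O)C[N:1]([B:9](F)F)[CH2:5][CH2:7][CH:6]=[CH2:2]`

The two reactions shown share their class: either one, taken from left to right as drawn, is a transfer of the allyl group from boron to the imine carbon within the adduct of an allylborane with an imine, over a ring of six, giving an aminoborane.

Same reacting core in the tert-butyl member and the (methoxycarbonyl)methyl member, with the same labels, so one account of the bonds covers both. Left-hand side: B9 carries two fluorines, N1 and an allyl chain attached through C2, with the carbon-carbon double bond between C6 and C7. N1 is double-bonded to C5, the methylene end of the imine. Formal charges: plus on N1, minus on B9. Right-hand side: an aminoborane with no formal charges. B9 has three neighbours, the two fluorines and N1, and N1 carries a butenyl chain through C5, with C2 as its terminal carbon.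

Bond changes: C7-C5 forms and C2-B9 breaks. C6-C2 rises to a double bond. C7-C6 drops to a single bond, and so does N1-C5.

The one changed group is the substituent on N1, directly on an atom whose bonds change, on both sides of each reaction. In the tert-butyl member, a quaternary carbon with three methyl groups stands on N1. In the (methoxycarbonyl)methyl member, a methylene carbon stands on N1, and the methyl ester group is attached to that methylene, one carbon away from N1.

Reaction energies are ranked with their signs, the more negative being the lower, and not ranked at 1.0 kcal/mol or less apart; the structures of reactants and products were optimised once, at B3LYP-D3(BJ)/def2-SVP, and both levels use them; only the level changes; the reaction energies stay electronic and in the gas phase; a reaction energy is, for both members, the difference between the reactant and the product, each at its lowest located minimum, left-hand side subtracted from right-hand side.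

The tert-butyl member's reaction energy at B3LYP/def2-SVP amounts to -23.3 kcal/mol, the (methoxycarbonyl)methyl member's to -26.7 kcal/mol; the (methoxycarbonyl)methyl member's reaction energy is the lower of the two, by 3.4 kcal/mol.

The tert-butyl member has a reaction energy of -21.7 kcal/mol at B3LYP-D3(BJ)/def2-SVP, the (methoxycarbonyl)methyl member one of -25.7 kcal/mol: the (methoxycarbonyl)methyl member is lower in reaction energy by 4.0 kcal/mol.

The difference, the (methoxycarbonyl)methyl member's reaction energy less the tert-butyl member's, is itself a reaction energy: that of a formal exchange, the (methoxycarbonyl)methyl member's reaction run forwards and the tert-butyl member's run backwards.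

Between B3LYP/def2-SVP and B3LYP-D3(BJ)/def2-SVP the shifts in reaction energy are +1.6 kcal/mol for the tert-butyl member, +1.0 kcal/mol for the (methoxycarbonyl)methyl member; the difference reads -3.4 kcal/mol at B3LYP/def2-SVP and -4.0 kcal/mol at B3LYP-D3(BJ)/def2-SVP and so changes by 0.6 kcal/mol.

Within the class (182 counted pairs from 134 reactions), one reaction energy shifts by 0.6 kcal/mol and a pair's difference by 0.6 kcal/mol (median sizes); in eight pairs out of ten the difference changes by 1.5 kcal/mol at most; 123 pairs can be ranked at B3LYP/def2-SVP, and at B3LYP-D3(BJ)/def2-SVP the ranking is unchanged in 85, reversed in 3 and lost, as too close, in 35; this pair is one of the pairs counted for the class.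

Looking ahead to the next pair of this class, carry the difference at B3LYP/def2-SVP over unchanged; eight times out of ten the difference at B3LYP-D3(BJ)/def2-SVP lies within 1.5 kcal/mol of that; in 85 of the 123 ranked pairs the lower member stays the same; single reaction energies are shifted no more than differences in this class: 0.6 kcal/mol against 0.6 kcal/mol in the median; what is measured is the change of level, not the error of either level.

This pair: a change of 0.6 kcal/mol in the difference, within the 1.5 kcal/mol that covers eight pairs in ten; and the (methoxycarbonyl)methyl member keeps the lower reaction energy from B3LYP/def2-SVP to B3LYP-D3(BJ)/def2-SVP.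

How often such an estimate holds was counted on some computed cases of the class; for further cases it may hold less often.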